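What happens in this sulfoxide, atom by atom, and how high is the barrier of the step?

Let us start from the drawing: `CC(C)[C:5]1([S@@:6](C)=[O:1])CC[CH2:2]1>>CC(C)[C:5]1=[CH:2]CC1.C[S:6][OH:1]`.

As drawn, from left to right, this step is a sulfoxide syn elimination.

C5 and C2 are neighbours in a four-membered carbon ring. C5 carries no hydrogen: besides its two ring bonds it holds an isopropyl group and S6. S6 is the sulfur of the sulfinyl group, a stereocentre that bears a methyl group and O1, with a double bond drawn to the oxygen. C2 is a ring methylene, and H2 is one of its two hydrogens. H2 passes from C2 to O1: the H2-C2 bond breaks and the H2-O1 bond forms. The C5-S6 bond breaks as well, and the sulfur group leaves the ring. C2-C5 rises to a double bond. One product is a cyclobutene with the isopropyl group on C5 and one hydrogen on C2. The other is methanesulfenic acid, in which S6 holds the methyl group and a single bond to O1, and O1 holds the former H2.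

The geometries are those optimised in the gas phase, and a solvent model enters by single-point energies on them; barriers are heights above the reactant at its lowest located minimum; the level is B3LYP-D3(BJ)/def2-SVP throughout, and the kind of energy is electronic.

In the gas phase this step's barrier is 25.8 kcal/mol; in a conductor-like polarizable continuum model of toluene it is 27.0 kcal/mol: a change of +1.2 kcal/mol.

Taking the 127 counted steps of the class together, eight of ten shifts lie from +0.4 kcal/mol to +1.6 kcal/mol, around a median of +1.1 kcal/mol; this step, itself counted, lies within that span.

Where a further step of this class comes in, the barrier in the gas phase plus 1.1 kcal/mol serves as the estimate of the one in the conductor-like model of toluene, in most cases within 0.7 kcal/mol (so far does the span reach from its median); the margin tells how well the one medium's barrier can stand in for the other's, nothing on the continuum model's accuracy; the margin of this class is larger than half of its median shift (0.7 kcal/mol against 1.1 kcal/mol): in eight of ten counted steps the barrier shifts the same way, by +0.4 kcal/mol at one end and +1.6 kcal/mol at the other, so the class gives the direction and not the size.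

This step's barrier by the rule is 25.8 kcal/mol plus 1.1 kcal/mol, which is 26.9 kcal/mol, and the calculation in the conductor-like model of toluene has 27.0 kcal/mol, and that leaves 0.1 kcal/mol, inside the margin; without the 1.1 kcal/mol of the rule the gap is 1.2 kcal/mol.

How often such an estimate holds was counted on some computed cases of the class; for further cases it may hold less often.

B3LYP-D3(BJ)/def2-SVP puts this step's gas-phase barrier too low: on the same geometries ωB97M-V/def2-TZVP gives 38.0 kcal/mol.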